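`C/[N:9]=[N+:8](\C)[N-:3]C(=O)C(F)(F)F.COC(=O)O[CH:1]=[CH2:2]>>COC(=O)O[C@@H:1]1[N:9](C)[N:8](C)[N:3](C(=O)C(F)(F)F)[CH2:2]1`

`CC(=O)[N-:3]/[N+:8](C)=[N:9]/C.COC(=O)O[CH:1]=[CH2:2]>>COC(=O)O[C@H:1]1[N:9](C)[N:8](C)[N:3](C(C)=O)[CH2:2]1`

The two reactions drawn here belong to one class: read from left to right, each is a 1,3-dipolar cycloaddition of an azimine to an alkene.

The trifluoroacetyl member and the acetyl member differ in one group, the acyl group on N3: its carbonyl carbon, bonded to N3, carries a trifluoromethyl group in the trifluoroacetyl member and a methyl group in the acetyl member. N3 is one of the reacting atoms and gains a bond in the step, and the changed group stands directly on it. Everything else in the two drawings is identical, except that the products are drawn with opposite configurations at C1; that choice is arbitrary, as each reaction gives both enantiomers. Each azimine is a chain of three nitrogens, N9, N8 and N3. N9 is formally neutral, doubly bonded to N8, and bears a methyl group; N8 bears the formal positive charge and another methyl group; N3 bears the formal negative charge. The alkene partner is vinyl methyl carbonate: C1 is the alkene carbon bonded to the oxygen of the methoxycarbonyloxy group, and C2 is the terminal methylene carbon. In both members N9-C1 forms and N3-C2 forms, joining the two ends of the azimine to the two alkene carbons. N9-N8 drops to a single bond, C1-C2 drops to a single bond, and no bond breaks. Each product is a neutral triazolidine, a saturated five-membered ring of three nitrogens and two carbons. In that ring, N9 and N8 each carry a methyl group, C1 carries the methoxycarbonyloxy group, and N3 carries the acyl group and is bonded to the ring methylene C2.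

Two barriers that lie 1.0 kcal/mol or less apart count as too close to call; the geometries come from B3LYP-D3(BJ)/def2-SVP for both kinds of energy, the harmonic frequencies from the same level; the zero of both barriers is the separated molecules; the level B3LYP-D3(BJ)/def2-SVP and the gas phase hold for every barrier here; a free energy here means 298.15 K and an ideal gas at 1 atm for every molecule; from two separated molecules a barrier in free energy also counts the free motion that is lost when the two move as one at the saddle point, which the electronic energy leaves out. Each member's transition state is the endo one; the exo paths are not compared here.

In electronic energy, the trifluoroacetyl member has a barrier of 5.9 kcal/mol and the acetyl member one of 7.0 kcal/mol: the trifluoroacetyl member has the lower one, by 1.1 kcal/mol.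

The trifluoroacetyl member's barrier stands at 22.6 kcal/mol and the acetyl member's at 23.2 kcal/mol in free energy; the gap, 0.6 kcal/mol, is too close to call.

The change from electronic energy to free energy moves the trifluoroacetyl member's barrier by +16.7 kcal/mol and the acetyl member's by +16.2 kcal/mol; taken as the acetyl member's barrier less the trifluoroacetyl member's, the gap is +1.1 kcal/mol in electronic energy and +0.6 kcal/mol in free energy, a move of 0.5 kcal/mol.

Over 189 counted pairs, made of 162 reactions of this class, a gap moves by 0.5 kcal/mol in the median where a barrier moves by 15.6 kcal/mol (sizes alone), and by 1.0 kcal/mol or less in eight pairs of ten; where the gap is called in electronic energy, in 117 pairs, the order holds in free energy in 98, turns in none and is too close to call in 19; this pair is one of those counted.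

Where a further pair of the class comes in, the gap in free energy is estimated as the gap in electronic energy, plus or minus 1.0 kcal/mol in eight cases of ten; a single barrier is another matter: its median move, 15.6 kcal/mol, is at least twice the gap's, 0.5 kcal/mol; none of these numbers says how accurate the harmonic treatment is.

Here the gap moves by 0.5 kcal/mol and so lies within the 1.0 kcal/mol that eight of ten keep; the trifluoroacetyl member has the lower barrier in electronic energy; in free energy the two are too close to call.

How often such an estimate holds was counted on some computed cases of the class; for further cases it may hold less often.

With the geometries unchanged, a better level, ωB97M-V/def2-TZVP, gives electronic barriers of 16.9 kcal/mol for the trifluoroacetyl member and 16.6 kcal/mol for the acetyl member. By those values the two barriers are too close to rank.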